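`[Rh+2:6]<-1<-2<-3<-4(<-[cH]5[cH]1[cH]4[cH]3[cH-]52)([O:4]C(C(C)(C)C)=[O:1])<-[n:2]1ccc(cc1-c1[cH:3]n(nc1)C)-c1csc(n1)Nc1cc(ccc1)C>>[Rh+2:6]<-1<-2<-3<-45(<-[n:2]6ccc(-c7nc(sc7)Nc7cc(ccc7)C)cc6-c6[c:3]5n(nc6)C)(<-[O:4]=C([OH:1])C(C)(C)C)<-[cH]5[cH]1[cH-]4[cH]3[cH]52`

I begin at the far end, at the methyl group on a benzene ring. An amine nitrogen links that ring to a thiazole. The thiazole hangs on a pyridine, opposite N2. Beside N2 the pyridine carries a pyrazole, and one pyrazole nitrogen bears a methyl group. C3 sits in that pyrazole, bonded to H3 and to the methylated nitrogen. Then I reach the metal through N2. Both energies and geometries come from a neural network potential named OrbMol v2. An arrow shows a ligand atom that lends electrons to the metal, and arrows from neighbouring carbons stand for one side-on hold. At the start Rh6 holds cyclopentadienyl and pivalate. On the pivalate, O4 carries the bond to Rh6 and O1 stands free. At the start C3 touches Rh6, although the drawing gives no bond. In the drawing Rh6-C3 and H3-O1 form while C3-H3 breaks. As drawn, the step is a metalation of an aromatic carbon by rhodium, with the proton passed to a bound carboxylate. Opening the carboxylate chelate comes before this step and is not in the barrier. The whole holds one positive charge, with no counterion.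

The forecaster saw the structures, the kind of step and a remark on the starting form, and no number. It read a cationic rhodium centre under a bare cyclopentadienyl ring, more electrophilic and less crowded than under a permethylated ring. It took the start for a preorganised side-on complex, with N2 holding the substrate against the metal and pivalate on O4 alone, leaving O1 free and basic beside H3, and it reckoned most of the cost of opening the carboxylate already paid. What remained, it judged, was one concerted transfer of H3 to O1, helped by the acidity that the neighbouring methylated ring nitrogen lends H3 and by the strength of pivalate as a base, and this pointed to a modest barrier. For the end it pictured a strong Rh6-C3 bond in a metallacycle, with neutral pivalic acid held through O4. It judged the swap of an anionic oxygen donor for an aryl-type carbon donor moderately downhill, limited by some ring strain and a weaker hold on the acid. The saddle point it placed fairly early to central for the hydrogen, with Rh6-C3 almost formed and C3-H3 clearly stretched.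

Now I open the calculation. OrbMol v2 aims to copy ωB97M-V/def2-TZVPD; a small network taught at that level on like steps corrected its electronic energies. I read the energies first. Gas-phase electronic energy is meant, counted from the starting form. I find a saddle point 8.1 kcal/mol above the start. The barrier belongs to one starting conformer. The guess for the barrier, 9.0 kcal/mol, turned out 0.9 kcal/mol too high. Counted from the start, the final form is 10.2 kcal/mol lower. The guess for the end minus the start, -7.0 kcal/mol, turned out 3.2 kcal/mol too high. The step also has a return barrier of 18.3 kcal/mol. Zero-point energy is not part of the electronic energies, while a hydrogen moves in this step.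

I turn to the atoms, and I take the new metal bond first. Rh6-C3 stands at 2.18 Å at the saddle, against 2.54 Å at the start and 2.01 Å at the end. On Rh6-C3 at the transition state the forecaster gave 2.15 Å, which is 0.03 Å too short. Then I follow the travelling hydrogen. C3-H3 is 1.08 Å at the start and 1.28 Å at the saddle. For C3-H3 in the transition structure the guess was 1.33 Å, 0.05 Å too long. At the transition state H3-O1 is 1.36 Å, at the end 0.98 Å. The angle C3-H3-O1 is 172° in the transition structure. Last I check the frame around the metal. At the transition state Rh6-O4 comes to 2.06 Å; it is 2.03 Å at the start and 2.13 Å at the end. At the transition state the angle N2-Rh6-C3 is 78°, at the end 78°. The angle O4-Rh6-C3 measures 98° in the transition state. I close the page here. Just this step of the cycle was calculated.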